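Right, the drawing comes first: `CO[c:1]1nc[cH:3][n:5][n:4]1.c1cncc(C[C:6]#[CH:7])c1>>CO[c:1]1nc[cH:3][cH:7][c:6]1Cc1cccnc1.[N:5]#[N:4]`. I read the ring on the left. It is a six-membered ring with three nitrogens. C1 bears the methoxy group and is bonded to N4. C3 bears a hydrogen and is bonded to N5. N4 and N5 are neighbours. Now the alkyne, `[CH:7]#[C:6]Cc1cccnc1`. C7 is the terminal carbon and bears a hydrogen. C6 bears the methylene group, and that methylene links to a pyridine ring. I match the ends. C1-C6 forms and C3-C7 forms. C1-N4 breaks and N5-C3 breaks. So N4 and N5 leave the ring as dinitrogen. The methoxy group stays on C1, and the methylene group stays on C6.

I take the step as it stands.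

As drawn, from left to right, this step is a Diels-Alder reaction of a triazine or pyridazine with an alkyne in which dinitrogen leaves in the same kinetic step.

From the saddle point the path followed at this level leads down to the aromatic ring and dinitrogen and passes the bicyclic adduct's geometry without stopping at a minimum.

One saddle point, then. How high is it? And does that number stay put when I swap the method for the energy, or the medium?

I need a convention before any energy. The level is ωB97M-V/def2-TZVP//B3LYP-D3(BJ)/def2-SVP in the gas phase, the energies are given in electronic energy and a barrier is counted from the separated molecules, unless something else is named. The calculation gives a 25.5 kcal/mol barrier at ωB97M-V/def2-TZVP//B3LYP-D3(BJ)/def2-SVP in the gas phase, in electronic energy, above the separated molecules.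

Now I keep the structures and change only the method. What does each one give? The barrier in electronic energy above the separated molecules in the gas phase, always with the saddle point and the minima on both sides as optimised at B3LYP-D3(BJ)/def2-SVP, comes to 20.9 kcal/mol at B3LYP-D3(BJ)/def2-SVP, 29.0 kcal/mol at B3LYP/6-31G(d), 23.8 kcal/mol at M06-2X/6-311+G(d,p), 21.9 kcal/mol at M06-2X/6-31G(d) and 25.5 kcal/mol at ωB97M-V/def2-TZVP.

Next I set each one beside the method that made the geometry. From B3LYP-D3(BJ)/def2-SVP to B3LYP/6-31G(d)//B3LYP-D3(BJ)/def2-SVP the barrier, counted from the separated molecules, rises by 8.1 kcal/mol; both barriers are in electronic energy in the gas phase. I go on to the next one. From B3LYP-D3(BJ)/def2-SVP to M06-2X/6-311+G(d,p)//B3LYP-D3(BJ)/def2-SVP the barrier, counted from the separated molecules, rises by 2.9 kcal/mol; both barriers are in electronic energy in the gas phase. One comparison remains. From B3LYP-D3(BJ)/def2-SVP to M06-2X/6-31G(d)//B3LYP-D3(BJ)/def2-SVP the barrier, counted from the separated molecules, moves by 1.0 kcal/mol: the two values count as about the same; both barriers are in electronic energy in the gas phase.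

Now the medium. I return to the method of the geometry and put a continuum around the molecules. Going from the gas phase to a conductor-like polarizable continuum model of acetonitrile at B3LYP-D3(BJ)/def2-SVP, in electronic energy, raises the barrier, counted from the separated molecules, by 1.3 kcal/mol. Then the other model of that solvent: going from the gas phase to the SMD (solvation model based on density) continuum model of acetonitrile at B3LYP-D3(BJ)/def2-SVP, in electronic energy, raises the barrier, counted from the separated molecules, by 2.0 kcal/mol. Now the second solvent. Going from the gas phase to a conductor-like polarizable continuum model of toluene at B3LYP-D3(BJ)/def2-SVP, in electronic energy, moves the barrier, counted from the separated molecules, by 0.8 kcal/mol: the two values count as about the same. And its other model: going from the gas phase to the SMD (solvation model based on density) continuum model of toluene at B3LYP-D3(BJ)/def2-SVP, in electronic energy, raises the barrier, counted from the separated molecules, by 2.0 kcal/mol.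

Where does the step lead?

The step has a -96.9 kcal/mol reaction energy at ωB97M-V/def2-TZVP//B3LYP-D3(BJ)/def2-SVP in the gas phase, in electronic energy, between the minima at the two ends of the path.

The path has a -93.8 kcal/mol reaction energy at B3LYP-D3(BJ)/def2-SVP in the gas phase, in electronic energy, between the minima at the two ends of the path.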